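Two bonds have to form in `CC(=O)[C:2]#[N+:4][N-:9]C.Clc1cccc([C:6]#[N:8])c1>>CC(=O)[c:2]1[n:4][n:9](C)[c:6](-c2cccc(Cl)c2)[n:8]1`: C2-N8 and N9-C6. No bond is drawn as breaking. C2-N4 and N8-C6 are both triple bonds on the left and ring bonds on the right.

The step drawn here, read from left to right, is a 1,3-dipolar cycloaddition of a nitrile imine to a nitrile.

Which atoms and groups take part? Partner A is `C[N-:9][N+:4]#[C:2]C(C)=O`, which bears C2, N4 and N9, and partner B is `[N:8]#[C:6]c1cccc(Cl)c1`, which bears C6 and N8. The acetyl group sits on C2 and a methyl group on N9, while C6 carries the chlorophenyl ring. The new bonds join the two ends of the chain C2, N4, N9 to the two atoms of N8-C6. The product is a five-membered ring of three nitrogens and two carbons.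

That leaves several open questions. Do the new bonds change in one stage or in two, and in what sequence? How much of each exists at the saddle point? Which partner gives electrons to the other? How high is the climb, and where does the step end?

Charges are IAO charges and bond orders are Wiberg bond orders in the IAO basis.

The sequence comes first. Along the path the bonds change in one stage. Within that stage, along the path C2-N8 changes before N9-C6.

What does the saddle point look like? The optimised structure, with a single imaginary frequency of 288i cm-1, has C2-N8 at 2.08 Å and N9-C6 at 2.41 Å at the transition state. The ring closes with C2-N8 measuring 1.36 Å at the product end of the path and N9-C6 measuring 1.37 Å.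

How much of each new bond exists there? The saddle point has a bond order of 0.28 for C2-N8 at the transition state and a bond order of 0.16 for N9-C6. The two drawn triple bonds show a bond order of 1.97 for C2-N4 and a bond order of 2.61 for N8-C6. C2-N8 has covered 21% of the way to its product bond order, and N9-C6 has covered 13% of the way to its product bond order.

Where does this point lie between the two ends? The two forming bonds have made 17% of their change in bond order on average, and the transition state is early.

Which partner gives electrons? The frontier orbitals offer two routes, and the gap from the HOMO of partner A to the LUMO of partner B at B3LYP-D3(BJ)/def2-SVP, 4.6 eV, is smaller than the gap from the HOMO of partner B to the LUMO of partner A at B3LYP-D3(BJ)/def2-SVP, 5.9 eV. The computed saddle point carries a net charge of 0.00 e on partner A at the transition state and a net charge of 0.00 e on partner B at the transition state.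

Now the climb. Energies are given in electronic energy at B3LYP-D3(BJ)/def2-SVP in the gas phase, unless something else is named, and a barrier is counted from the complex of the two partners. In the calculation, with the saddle point and the minima on both sides kept as optimised at B3LYP-D3(BJ)/def2-SVP, the barrier in electronic energy above the complex of the two partners in the gas phase comes to 11.9 kcal/mol at B3LYP-D3(BJ)/def2-SVP, 12.8 kcal/mol at B3LYP-D3(BJ)/def2-TZVP, 11.3 kcal/mol at PBE0-D3(BJ)/def2-SVP and 14.2 kcal/mol at ωB97X-D/def2-SVP.

Where does the step end? The calculation closes it with a reaction energy of -72.1 kcal/mol in electronic energy between the minima at the two ends of the path at B3LYP-D3(BJ)/def2-SVP in the gas phase.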